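`CCO/[CH:2]=[CH:6]\[CH2:9][N:7]=[N+:1]=[N-:3]`

N3-C2 and N7-C9: those are the two bonds that change in `CCO/[CH:2]=[CH:6]\[CH2:9][N:7]=[N+:1]=[N-:3]>>CCO[C@@H:2]([CH:6]=[CH2:9])[N:3]=[N+:1]=[N-:7]`. The step drawn here, read from left to right, is a [3,3]-sigmatropic shift of an allylic azide (Winstein rearrangement). What happens to them? N3-C2 is the new bond on the product side, and N7-C9 is lost. What is the molecule on the left? It is an open chain with the ethoxy group on C2, a double bond between C2 and C6, and the azide on the methylene carbon C9, attached through N7. The ethoxy group and C9 are drawn cis across that double bond. And on the right? You have an isomer: C2 bears the azide, attached through N3, and a vinyl group ends in the methylene carbon C9. C6-C2 drops to a single bond, and C9-C6 rises to a double bond. C2 is a stereocentre in the product, with one configuration drawn. What about the azide chain? N3 is its free end on the left, and N7 is its free end on the right. The formal negative charge stands on N3 in the reactant and on N7 in the product. The class is one in which one molecule becomes another; each reaction energy is the difference between the reactant and the product, each at its lowest located minimum: what the product side has, less what the reactant side has; energies, geometries and harmonic frequencies alike come from B3LYP-D3(BJ)/def2-SVP, gas phase. This step's reaction energy: 1.8 kcal/mol in electronic energy, 1.5 kcal/mol with zero-point energy; the correction is -0.3 kcal/mol. The correction is a change in zero-point energy, the energy that every vibration keeps even at absolute zero: as many molecules leave as entered, and what changes is how stiff the vibrations are. Over all 14,077 computed steps in which one molecule becomes another, whatever their class, none larger than 26 non-hydrogen atoms, the corrections have their median at 0.0 kcal/mol; -0.9 kcal/mol to +1.8 kcal/mol holds four in five; a step of an unknown class can go by its electronic reaction energy alone, give or take 1.8 kcal/mol. Among 108 counted steps of this class the median correction is -0.5 kcal/mol; -0.9 kcal/mol to -0.3 kcal/mol holds four in five; this step lies at the upper end of that range. On a further step of the class the estimate of the reaction energy with zero-point energy is its electronic reaction energy less 0.5 kcal/mol, give or take 0.4 kcal/mol, as far as that range reaches from the median; both margins are on the correction between the two kinds of energy, neither on the level's own error. Worked on this step, the rule by the count of molecules keeps 1.8 kcal/mol; computed: 1.5 kcal/mol; 0.3 kcal/mol apart, inside the count's margin of 1.8 kcal/mol. With the class known, 1.8 kcal/mol less 0.5 kcal/mol comes to 1.3 kcal/mol, which leaves 0.2 kcal/mol to the computed 1.5 kcal/mol, inside the class's margin of 0.4 kcal/mol; of the two the class's rule lands nearer.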